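Which bonds are made and broken in `C[C:3]1=[C:7](C(F)(F)F)[CH2:11][CH:5]=[CH:10][CH2:6]1>>C[c:3]1[c:7](C(F)(F)F)[cH:11][cH:5][cH:10][cH:6]1.[H][H]`?

As drawn, from left to right, this step is a loss of dihydrogen from a cyclohexa-1,4-diene to an arene.

One bond is made, H11-H6, and two are broken, H11-C11 and C6-H6. The reactant is the diene `C[C:3]1=[C:7](C(F)(F)F)[CH2:11][CH:5]=[CH:10][CH2:6]1`, a six-membered carbon ring in which C7-C3 and C10-C5 are the double bonds. C11 and C6 are the two methylene carbons of the ring, and two ring atoms stand between them along either path round it. H11 is one of the two hydrogens on C11, and H6 is one of the two hydrogens on C6. The ring neighbours of C11 are C7, which bears the trifluoromethyl group, and C5, which bears one hydrogen. The ring neighbours of C6 are C3, which bears the methyl group, and C10, which bears one hydrogen. Two molecules stand on the product side. One is the arene `C[c:3]1[cH:6][cH:10][cH:5][cH:11][c:7]1C(F)(F)F`, in which C11 and C6 each bear one hydrogen. The other is dihydrogen, `[H][H]`, made of H11 and H6. C11-C7, C11-C5, C3-C6 and C6-C10, drawn single in the reactant, gain double-bond character in the arene ring, and C7-C3 and C10-C5 give up their drawn double bonds to become bonds of that ring.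

Reaction energies are differences between the separate, relaxed molecules of the two sides; the comparison is of electronic energies in the gas phase; the geometries come from B3LYP-D3(BJ)/def2-SVP and stay the same at both levels.

This step's reaction energy reads -1.5 kcal/mol at B3LYP-D3(BJ)/def2-SVP and 1.6 kcal/mol at ωB97M-V/def2-TZVP; the shift is +3.1 kcal/mol; the reaction energy's sign turns between the two levels.

For this class (117 counted steps), the shift has its median at +2.7 kcal/mol; +2.3 kcal/mol to +3.5 kcal/mol holds eight of ten; this step is among those counted and lies inside that span.

For a further step of this class, add 2.7 kcal/mol to its reaction energy at B3LYP-D3(BJ)/def2-SVP to estimate the one at ωB97M-V/def2-TZVP, with a margin of 0.8 kcal/mol, as far as that span reaches from the median; the margin is on the shift between the two levels alone, not on how accurate either level is.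

This step by the rule: -1.5 kcal/mol plus 2.7 kcal/mol comes to 1.2 kcal/mol, against 1.6 kcal/mol at ωB97M-V/def2-TZVP; the difference, 0.4 kcal/mol, is inside the margin.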